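Right, look at this step and start with the bonds you have to make and break: `C/[N:8]=[N+:9](\C)[N-:2]c1ccccc1.[CH:1]#[CH:3]>>C[N:8]1[N:9](C)[N:2](c2ccccc2)[CH:3]=[CH:1]1`. As drawn, from left to right, this step is a 1,3-dipolar cycloaddition of an azimine to an alkyne.

What has to be made? Two new bonds, N8-C1 and N2-C3, each joining a nitrogen of the chain to a carbon of the alkyne. What has to be broken? Nothing goes outright as drawn: every bond of the left-hand structures is still there on the right, and the change you can see in the drawing is one of order. N8-N9 drops to a single bond. C1-C3 drops to a double bond. And N9-N2? You see it drawn as a single bond on both sides of the arrow, so leave it as drawn.

Now the two molecules. On the left you have `C/[N:8]=[N+:9](\C)[N-:2]c1ccccc1`, a chain of three nitrogens, N8, N9 and N2, with N9 in the middle. N9 carries a formal positive charge and a methyl group. N2, at one end, carries a formal negative charge and a phenyl group. N8, at the other end, carries a methyl group and has no formal charge. The second molecule is `[CH:1]#[CH:3]`: C1 and C3 each carry one hydrogen and no other group.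

What sits on and next to the reacting atoms, then? At the two nitrogen ends you find a methyl group on N8 and the phenyl group on N2, with the methyl-bearing N9 between them. At the two carbons you find hydrogen alone.

Where does that leave you on the right? With `C[N:8]1[CH:1]=[CH:3][N:2](c2ccccc2)[N:9]1C`. Walk round its ring as drawn: N8, N9, N2, C3, C1 and back to N8, five atoms, with C1-C3 as the one double bond. Each nitrogen keeps the group it came with: methyl on N8, methyl on N9, phenyl on N2. All three nitrogens are drawn neutral in this structure, and both carbons still carry their hydrogens.

How far a bond has come means the share that it has made of its change in Wiberg bond order between the path's two ends; energies are electronic, at B3LYP-D3(BJ)/def2-SVP, in the gas phase, counted from the complex of the two partners. 15.7 kcal/mol up to the saddle point, -53.3 kcal/mol from end to end of the path. At the saddle point N8-C1 measures 2.11 Å (bond order 0.35) and N2-C3 measures 2.20 Å (bond order 0.31). At the saddle point the two forming bonds have come 30% of their way on the mean; its class, 158 steps computed alike, has a median of 30%, with eight of ten from 28% to 32%: this step lies inside that span. Halved at the median of their reaction energies, -51.5 kcal/mol, these steps show a median of 29% at the saddle points of the more downhill half and of 30% in the other half: in this class the two halves do not part clearly; this step is of the more downhill half. Three classes, computed alike and ordered by their median reaction energies, each with that median and, behind it, the median of how far the bonds have come at its saddle points: this step's own class, 158 steps: -51.5 kcal/mol, 30%; 32 steps of the kind a cycloreversion of a primary ozonide to a carbonyl oxide and a carbonyl compound: -10.1 kcal/mol, 54%; 54 steps of the kind an ester pyrolysis (syn elimination of an acid from a carboxylic or carbonic ester): +9.6 kcal/mol, 53%.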